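`CC(C)/[CH:7]=[S+:2]/[O-:4].Clc1cccc([C:8]#[CH:6])c1`

Both reactions start from the same molecule, `CC(C)/[CH:7]=[S+:2]/[O-:4]`, in which C7 carries an isopropyl group and a hydrogen and is joined to S2, and S2 carries O4. The other partner is a terminal alkyne with hydrogen on C6 and the varied group on C8: the 3-chlorophenyl ring in `[CH:6]#[C:8]c1cccc(Cl)c1`, the tert-butyl group in `[CH:6]#[C:8]C(C)(C)C`. The bonds that form are C7-C8 and O4-C6, in the same step, and the reacting atoms make up a ring of five atoms at the transition state. The drawn products are the five-membered rings `CC(C)[C@@H:7]1[S:2][O:4][CH:6]=[C:8]1c1cccc(Cl)c1` and `CC(C)[C@H:7]1[S:2][O:4][CH:6]=[C:8]1C(C)(C)C`. The one change sits on C8, an atom that gains a new bond, and next to C6, the atom that gains the other.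

From the structures alone, the forecaster reasoned that an aryl group conjugated with the triple bond would narrow the frontier gap in either direction. It expected that such a ring could also stabilise partial charge or radical character building on C8. The meta chlorine should add a mild withdrawing effect on top. A tert-butyl group would offer no conjugation, and the forecaster expected two branched groups to meet at the forming C7-C8 bond, which would raise that member's barrier noticeably. The forecaster concluded that the 3-chlorophenyl alkyne would react over the lower barrier. It expected the gap to combine conjugative activation with relief from that meeting of groups.

Barriers are counted from the separated molecules; unless something else is named they are given in electronic energy, in the gas phase, at ωB97M-V/def2-TZVP//B3LYP-D3(BJ)/def2-SVP. The blind forecast that the 3-chlorophenyl member would have the lower barrier holds: the barrier in electronic energy above the separated molecules at ωB97M-V/def2-TZVP//B3LYP-D3(BJ)/def2-SVP in the gas phase for the 3-chlorophenyl member, 20.7 kcal/mol, is lower than that for the tert-butyl member, 25.9 kcal/mol. As for the size of the gap, the blind forecast of 4.0 kcal/mol for the gap by which the 3-chlorophenyl member would lie below the other, both barriers taken in electronic energy above the separated molecules at ωB97M-V/def2-TZVP//B3LYP-D3(BJ)/def2-SVP in the gas phase, came out 1.2 kcal/mol too small, which counts as a hit. In the calculation, the barrier in electronic energy above the separated molecules at ωB97M-V/def2-TZVP//B3LYP-D3(BJ)/def2-SVP in the gas phase of the 3-chlorophenyl member lies 5.2 kcal/mol below that of the tert-butyl member.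

The two transition states can now be read bond by bond. The varied group stands on C8, and the bond to look at next is C7-C8. The optimised structures show C7-C8 at 2.39 Å and O4-C6 at 1.95 Å at the transition state of the 3-chlorophenyl member, and C7-C8 at 2.39 Å and O4-C6 at 2.02 Å at the transition state of the tert-butyl member. Bond orders are Wiberg bond orders in the IAO basis, at B3LYP-D3(BJ)/def2-SVP. The two members are about the same in the C7-C8 distance, the share of its change in bond order that C7-C8 has made and the share of its change in bond order that O4-C6 has made, all at the transition state. Turning to the carbon-oxygen contact, O4-C6 at the transition state of the 3-chlorophenyl member, 1.95 Å, is shorter than that bond at the transition state of the tert-butyl member, 2.02 Å. Within the tert-butyl member, O4-C6 and C7-C8 are about equally far along at the transition state of the tert-butyl member. The transition state is early in both members. The step ends at the drawn rings, and the reaction energy in electronic energy between the separate, relaxed molecules of the two sides at ωB97M-V/def2-TZVP//B3LYP-D3(BJ)/def2-SVP in the gas phase for the 3-chlorophenyl member, -52.9 kcal/mol, is lower than that for the tert-butyl member, -49.6 kcal/mol.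

Which distance at the transition state goes along with the barrier in this pair?

In this pair the lower barrier in electronic energy above the separated molecules at ωB97M-V/def2-TZVP//B3LYP-D3(BJ)/def2-SVP in the gas phase goes with the shorter O4-C6 distance at the transition state.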